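I start with the azide, `Fc1cccc([N:2]=[N+:9]=[N-:3])c1`. N2 carries the benzene ring, and a fluorine stands meta to that attachment point on the ring. N9 is the middle atom of the azide, and N3 is its free end. Now the partner, `C/[CH:1]=[CH:6]/CC#N`. C1 carries a methyl group. C6 carries a methylene group, and that methylene bears the cyano group. Neither alkene carbon carries anything else but its hydrogen.

I write the whole step down: `Fc1cccc([N:2]=[N+:9]=[N-:3])c1.C/[CH:1]=[CH:6]/CC#N>>C[C@H:1]1[N:2](c2cccc(F)c2)[N:9]=[N:3][C@@H:6]1CC#N`. I read the bonds from it. N2-C1 forms. N3-C6 forms. That makes two new bonds. C1-C6 drops to a single bond, and N2-N9 drops to a single bond. In the drawn product, N9 stands between N2 and N3. The methyl group stays on C1, and the methylene with its cyano group stays on C6.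

As drawn, from left to right, this step is a 1,3-dipolar cycloaddition of an azide to an alkene.

At the saddle point, the reacting atoms form a ring of five atoms. The saddle point and the minima on both sides were optimised at B3LYP-D3(BJ)/def2-SVP. Every other level here is a single point on those geometries. I have two questions now. How high is the barrier? How far does that number differ from level to level?

I fix my convention before any energy. Unless something else is named, an energy here is an electronic energy at B3LYP-D3(BJ)/def2-SVP in the gas phase and a barrier is counted from the separated molecules.

I take the shifts one level at a time, beginning with the change of basis set alone.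

With B3LYP-D3(BJ)/def2-SVP as the reference, B3LYP-D3(BJ)/def2-TZVP//B3LYP-D3(BJ)/def2-SVP gives a barrier, counted from the separated molecules, that is 4.0 kcal/mol higher, in electronic energy in the gas phase. Next I take the level with another functional and another basis set. With B3LYP-D3(BJ)/def2-SVP as the reference, ωB97X-D/6-311+G(d,p)//B3LYP-D3(BJ)/def2-SVP gives a barrier, counted from the separated molecules, that is 5.4 kcal/mol higher, in electronic energy in the gas phase.

Now I write down the barriers themselves, in the same order. Level after level on the same structures (the saddle point and the minima on both sides, from B3LYP-D3(BJ)/def2-SVP), the barrier in electronic energy above the separated molecules in the gas phase reads 12.7 kcal/mol at B3LYP-D3(BJ)/def2-SVP, 16.7 kcal/mol at B3LYP-D3(BJ)/def2-TZVP and 18.1 kcal/mol at ωB97X-D/6-311+G(d,p).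

One question is left. Where does the product stand against the separate starting molecules? I go through the levels once again. The calculation finds a -29.2 kcal/mol reaction energy at B3LYP-D3(BJ)/def2-SVP in the gas phase, in electronic energy, between the separate, relaxed molecules of the two sides. The first single point brings a -22.8 kcal/mol reaction energy at B3LYP-D3(BJ)/def2-TZVP//B3LYP-D3(BJ)/def2-SVP in the gas phase, in electronic energy, between the separate, relaxed molecules of the two sides. The second single point gives a -33.4 kcal/mol reaction energy at ωB97X-D/6-311+G(d,p)//B3LYP-D3(BJ)/def2-SVP in the gas phase, in electronic energy, between the separate, relaxed molecules of the two sides.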